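`CC[n:1]1[n:4][c:2](-c2ccncc2)[o:8][c:7]1=O`

The bonds that have to break are C2-O8 and N1-C7, in the reaction `CC[n:1]1[n:4][c:2](-c2ccncc2)[o:8][c:7]1=O>>CC[N-:1][N+:4]#[C:2]c1ccncc1.O=[C:7]=[O:8]`. As drawn, from left to right, this step is a loss of carbon dioxide from a 1,3,4-oxadiazol-2(3H)-one to a nitrile imine. The reactant, `CC[n:1]1[n:4][c:2](-c2ccncc2)[o:8][c:7]1=O`, is a five-membered ring of two nitrogens, two carbons and one oxygen. Going round it, N1 is bonded to N4, N4 to C2, C2 to O8, O8 to C7, and C7 back to N1. N1 carries an ethyl group. C2 carries a pyridine ring, attached through the ring carbon opposite the pyridine nitrogen. C7 is a carbonyl carbon: beyond its two ring bonds, it has a double bond to an oxygen outside the ring. No pair of atoms that stand apart in the reactant is joined on the product side. That side holds two separate molecules. One is carbon dioxide, `O=[C:7]=[O:8]`, made up of C7, O8 and the carbonyl oxygen, and C7-O8 rises to a double bond. The other is the nitrile imine `CC[N-:1][N+:4]#[C:2]c1ccncc1`, an open chain of N1, N4 and C2. N1, at one end of that chain, bears a formal negative charge, and N4, in the middle, a formal positive one. C2-N4 is drawn as a triple bond. All energies are electronic energies in the gas phase; both levels are run on one set of geometries, from B3LYP-D3(BJ)/def2-SVP; reaction energies are differences between the separate, relaxed molecules of the two sides. This step's reaction energy is 50.8 kcal/mol at M06-2X/def2-TZVP and 53.6 kcal/mol at ωB97M-V/def2-TZVP, a shift of +2.8 kcal/mol. Within the class, over 111 counted steps, the same change of level shifts the reaction energy by +2.5 kcal/mol in the median, by +1.6 kcal/mol to +3.8 kcal/mol in eight of ten; this step is among those counted and lies inside that span. For a further step in this class, the class's rule gives that step's reaction energy at ωB97M-V/def2-TZVP as the one at M06-2X/def2-TZVP plus 2.5 kcal/mol, usually to within 1.3 kcal/mol, that span's farthest reach from its median; it is the shift's spread that the margin measures: how near either level comes to the true value is another matter; in this class the margin exceeds half of the median shift (1.3 kcal/mol against 2.5 kcal/mol): eight of ten counted steps shift the same way, by anything from +1.6 kcal/mol to +3.8 kcal/mol, so the rule gives the direction rather than the size. For this step the rule yields 50.8 kcal/mol plus 2.5 kcal/mol, that is 53.3 kcal/mol; at ωB97M-V/def2-TZVP the calculation gives 53.6 kcal/mol, 0.3 kcal/mol away, inside the margin; without the median shift the two values lie 2.8 kcal/mol apart.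

How often such an estimate holds was counted on some computed cases of the class; for further cases it may hold less often.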